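`Cl[C:9]#[N+:7][O-:1].O=C(C1CC1)[CH:5]=[CH2:8]>>O=C(C1CC1)[C@H:5]1[O:1][N:7]=[C:9](Cl)[CH2:8]1`

`[CH:9]#[N+:7][O-:1].O=C(C1CC1)[CH:5]=[CH2:8]>>O=C(C1CC1)[C@@H:5]1[O:1][N:7]=[CH:9][CH2:8]1`

Read from left to right, both reactions drawn here are of one class: each is a 1,3-dipolar cycloaddition of a nitrile oxide to an alkene.

The alkene partner stays the same in both reactions: cyclopropyl vinyl ketone, with a cyclopropyl ring on one side of the carbonyl and a vinyl group on the other. Its C8-C5 double bond is the part that reacts; C8 is the methylene end and C5 is the carbon that carries the carbonyl. The chain of three atoms that adds to it is also common to both: C9, N7 and O1, with a formal positive charge on N7 and a formal negative charge on O1. Two bonds form in both the chloro member and the hydrogen member: C9-C8 and O1-C5. No bond breaks, and no atom leaves. C8-C5 drops to a single bond, and C9-N7, drawn triple in the nitrile oxide, is drawn double in the product. The one group that is changed sits on C9, an atom that gains a bond: a chlorine atom in the chloro member, a hydrogen atom in the hydrogen member. Each product is a five-membered isoxazoline ring of O1, N7, C9, C8 and C5, with the cyclopropyl carbonyl group on C5. The chlorine or the hydrogen stays on C9.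

Electronic energy and the gas phase apply to every barrier here; each structure is the one optimised at B3LYP-D3(BJ)/def2-SVP, whatever the level of its energy; for either member a barrier is the height above the separated molecules; a gap is called only where it is larger than 1.0 kcal/mol. At M06-2X/def2-TZVP the barrier is 7.9 kcal/mol for the chloro member and 12.1 kcal/mol for the hydrogen member, a gap of 4.2 kcal/mol with the chloro member as the lower. At ωB97M-V/def2-TZVP, the chloro member has a barrier of 5.2 kcal/mol and the hydrogen member one of 10.2 kcal/mol, a gap of 5.0 kcal/mol with the chloro member as the lower. With the change of level the chloro member's barrier moves by -2.7 kcal/mol and the hydrogen member's by -1.9 kcal/mol; the hydrogen member's barrier less the chloro member's makes a gap of +4.2 kcal/mol before the change and of +5.0 kcal/mol after, a move of 0.8 kcal/mol. Over 865 counted pairs, made of 961 reactions of this class, barriers move by 3.1 kcal/mol in the median, gaps by 0.2 kcal/mol, each taken without its sign; in eight of ten pairs the gap moves by 0.6 kcal/mol at most; the order that is called at M06-2X/def2-TZVP, in 479 pairs, stands at ωB97M-V/def2-TZVP in 462, is turned round in none and is too close to call in 17; this pair is among those counted. For a further pair of this class, the estimate of the gap at ωB97M-V/def2-TZVP is the gap at M06-2X/def2-TZVP, to within 0.6 kcal/mol in eight cases of ten; against a gap's 0.2 kcal/mol, a barrier's own median move is 3.1 kcal/mol: twice as much or more; none of these numbers says how accurate either level is. The gap of this pair moves by 0.8 kcal/mol, which lies beyond the 0.6 kcal/mol that covers eight cases of ten; the pair's order holds: the chloro member has the lower barrier at M06-2X/def2-TZVP and at ωB97M-V/def2-TZVP.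

How often such an estimate holds was counted on some computed cases of the class; for further cases it may hold less often.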